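On seeing the structures, the forecaster thought the chlorine-bearing carbon should be strongly activated. The reaction as drawn is `[c:5]1([Cl:8])c2c(ncn1)n(cn2)C[C@H]1[C@H]2C[C@@H](C1)CC2.c1c[n-:4]cc1>>[Cl-:8].C1[C@@H](Cn2cnc3[c:5](-[n:4]4cccc4)ncnc23)[C@H]2C[C@@H]1CC2`. The drawing shows an attack by an anionic nucleophile at a halogen-bearing aromatic carbon. In the substrate, chlorine sits on C5 of the six-membered ring, and the pyrrolide bears its negative charge on N4. In the products, N4 is bonded to C5 and chloride is a separate ion. Two bonds change: C5-N4 forms and Cl8-C5 breaks.

The forecaster reasoned that a ring nitrogen beside C5 and a second one para-like to it should take up the negative charge, along with the fused imidazole ring. The forecaster judged chloride a good leaving group and pyrrolide a nucleophile of only modest strength. The forecaster expected any addition intermediate to be very shallow or absent, with one transition state for the whole change. The forecaster pictured that transition state with the new C5-N4 bond well advanced and Cl8-C5 stretched only moderately. The forecaster argued that pyrrolide would have to give up some of its stabilisation as its lone pair is committed. The forecaster reasoned that the attraction holding the partners together would have to be partly given up before N4 reached C5, and that the barrier should count for something. It reasoned that a bare anion in the gas phase and a very electrophilic ring should keep the barrier down.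

Now to the calculation. The measure is gas-phase free energy (low modes after Grimme, 1 atm and 298 K), from the partners' complex. A neural network potential named OrbMol v2 supplied both energies and geometries. The climb comes out as a 20.0 kcal/mol barrier. The blind forecast of 10.0 kcal/mol for the barrier lies 10.0 kcal/mol under the calculated value. The step as drawn carries a reaction energy of -36.5 kcal/mol, between the minima at either end, the products lying together as one complex. The start is one located arrangement of the partners, in one conformer, which need not be the lowest.

GFN2-xTB supplied both the charges and the Wiberg bond orders. Between the partners, the pyrrolide has given up electron density at the transition state, and the substrate has taken up electron density at the saddle point. In bond terms, the calculation yields C5-N4 with a bond order of 0.33 at the saddle point beside Cl8-C5 with a bond order of 0.94. For the new bond, the optimised structures have C5-N4 of length 1.40 Å at the product end of the path and C5-N4 measuring 2.13 Å at the saddle. The forecast of 1.90 Å for C5-N4 is 0.23 Å shorter than the calculated value. On the chlorine side, the calculation shows Cl8-C5 measuring 1.73 Å at the start of the path and Cl8-C5 measuring 1.75 Å in the transition structure. The guess of 2.00 Å for Cl8-C5 is 0.25 Å longer than the calculated value. The potential was fitted to ωB97M-V in def2-TZVPD. The energy of the saddle point was lowered by three tenths of a kcal/mol, to match DFT on similar steps.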